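Which bonds have to be made and which broken, and between which labelled atoms? Take the reaction as drawn: `O=[N+]([O-])c1cccc([C@:7]2(C(F)(F)F)[CH2:4][C:1](=O)[O:3]2)c1>>O=[C:1]=[CH2:4].O=[N+]([O-])c1cccc([C:7](C(F)(F)F)=[O:3])c1`. As drawn, from left to right, this step is a [2+2] cycloreversion of a beta-lactone to a ketene and a carbonyl compound.

Start with the left side. What is the reactant? It holds a four-membered ring of the labelled atoms: C1 is joined to C4, C4 to C7, C7 to O3, and O3 back to C1. C1 is the carbonyl carbon of the lactone. It bears a double-bonded oxygen that carries no label, and its single bond to the ring oxygen O3 closes the ring. C4 is a methylene group with two hydrogens. C7 is the stereocentre of the molecule, and you find four different partners on it: O3, C4, a trifluoromethyl group and a phenyl ring. And the nitro group? It stands on that phenyl ring, meta to C7. Both of these substituents stay attached to C7 from left to right.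

Now the bonds. What breaks? Two bonds of the ring, C4-C7 and O3-C1, and you can see that they lie opposite each other. What is made? No bond forms between atoms that were apart on the left. The other two ring bonds remain and change their order: C4-C1 rises to a double bond, and C7-O3 rises to a double bond.

What do you have on the right, then? The ring is gone, and one molecule has become two. In the ketene, C1 now bears two double bonds, one to its oxygen and one to the methylene carbon C4. In the carbonyl compound, C7 is a carbonyl carbon, double-bonded to O3, and is no longer a stereocentre.

B3LYP-D3(BJ)/def2-SVP, gas phase, for energies, geometries and harmonic frequencies alike; in this class one molecule passes through the saddle point, and both barriers count from the reactant at its lowest located minimum. Vibrations keep half a quantum each even at absolute zero: the zero-point energy; its change on the way to the saddle point goes into the barrier. 53.0 kcal/mol in electronic energy, 50.1 kcal/mol with zero-point energy: a correction of -2.9 kcal/mol. Over 166 counted reactions of the class: a median of -3.0 kcal/mol, -3.5 kcal/mol to -2.6 kcal/mol for four in five. A margin of 0.5 kcal/mol around the electronic barrier less 3.0 kcal/mol took in at least four in five of these reactions: keep it for a further reaction. Here: 50.0 kcal/mol with the median correction, 50.1 kcal/mol by the calculation: 0.1 kcal/mol apart, inside the margin.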